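`N#CC[C:1](CC#N)=[CH:5][CH2:2][N:4]=[N+:7]=[N-:6]>>N#CC[C:1](CC#N)([CH:5]=[CH2:2])[N:6]=[N+:7]=[N-:4]`

`N#C[C:1](C#N)=[CH:5][CH2:2][N:4]=[N+:7]=[N-:6]>>N#C[C:1](C#N)([CH:5]=[CH2:2])[N:6]=[N+:7]=[N-:4]`

As drawn, from left to right, either reaction is a [3,3]-sigmatropic shift of an allylic azide (Winstein rearrangement).

Both reactions share the same reacting framework: an allyl chain of three carbons, C1, C5 and C2, and an azide chain of three nitrogens, N4, N7 and N6. In each reactant, C1 is doubly bonded to C5, C5 is singly bonded to the methylene carbon C2, and C2 carries the azide through N4, with N6 as the terminal nitrogen. The drawn change is common to both: N6-C1 forms and N4-C2 breaks, C1-C5 drops to a single bond, and C2-C5 rises to a double bond. The two molecules differ only in the groups on C1, the atom that gains the bond to nitrogen. In the cyanomethyl member, C1 carries two cyanomethyl groups, each a methylene carbon bearing a cyano group. In the cyano member, C1 carries two cyano groups, each attached directly through its carbon. C5 and C2 bear only hydrogen in both reactants. Each product is an azide bonded through N6 to C1, with N4 as its terminal nitrogen. C1 also holds a vinyl group, made up of C5 and C2, and keeps the two groups of its member.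

At 1.0 kcal/mol or less a gap counts as too close to call; for either member a barrier is the height above the reactant at its lowest located minimum; both media are asked on one set of geometries, optimised in the gas phase; all barriers here are electronic energies from one level, B3LYP-D3(BJ)/def2-SVP.

The cyanomethyl member's barrier stands at 25.0 kcal/mol and the cyano member's at 32.3 kcal/mol in the gas phase; the cyanomethyl member's is the lower by 7.3 kcal/mol.

In a conductor-like polarizable continuum model of acetonitrile the calculation gives 23.7 kcal/mol for the cyanomethyl member and 33.5 kcal/mol for the cyano member; the cyanomethyl member's is the lower by 9.8 kcal/mol.

From the gas phase to the conductor-like model of acetonitrile the cyanomethyl member's barrier moves by -1.3 kcal/mol and the cyano member's by +1.2 kcal/mol; taken as the cyano member's barrier less the cyanomethyl member's, the gap is +7.3 kcal/mol in the gas phase and +9.8 kcal/mol in the conductor-like model of acetonitrile, a move of 2.5 kcal/mol.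

Across 106 counted pairs of 82 reactions in this class, the sizes of the moves have these medians: 1.6 kcal/mol for a barrier, 1.3 kcal/mol for a gap; for eight of ten gaps the move is 1.9 kcal/mol or less; 92 of the pairs have a gap that is called in the gas phase: in the conductor-like model of acetonitrile the order is kept in 88 of these, turned round in none and too close to call in 4; this pair is among those counted.

Where a further pair of the class comes in, the gap in the gas phase carries over to the conductor-like model of acetonitrile as it is, within 1.9 kcal/mol in eight cases of ten; a barrier by itself moves by 1.6 kcal/mol in the median, more than a gap (1.3 kcal/mol) but less than twice as far; what is counted is how the change of medium carries through a pair, not the error of the continuum model.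

Worked on this pair: a move of 2.5 kcal/mol, beyond the 1.9 kcal/mol that eight of ten keep; the order of the two holds, with the cyanomethyl member the lower in the gas phase as in the conductor-like model of acetonitrile.

How often such an estimate holds was counted on some computed cases of the class; for further cases it may hold less often.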